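`CC(C)c1cc[c:7]([N+:6]#[C-:3])cc1`

C7-C3 forms and C7-N6 breaks in the reaction as drawn: `CC(C)c1cc[c:7]([N+:6]#[C-:3])cc1>>CC(C)c1cc[c:7]([C:3]#[N:6])cc1`. The step drawn here, read from left to right, is a rearrangement of an isocyanide to a nitrile.

The reactant is a six-membered benzene ring with two substituents on opposite ring carbons. One is an isopropyl group: a central carbon with one hydrogen and two methyl groups, attached to the ring through that central carbon. It stands three ring bonds away from C7 along either side of the ring, and it is drawn the same way on both sides of the arrow. The other substituent is the isocyanide group, attached to the ring through nitrogen. Ring carbon C7 holds N6, and N6 is joined by a triple bond to C3. As drawn, N6 carries a formal positive charge and C3 a formal negative charge. C3 is the end of the chain: it bears no hydrogen, and its one neighbour is N6. C7 bears no hydrogen either: its neighbours are N6 and two ring carbons, and each of those two carbons bears one hydrogen.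

Three atoms take part in the change: C7, N6 and C3. The carbon-nitrogen triple bond is drawn in both structures, and no other atom in the drawing changes its neighbours. What is new in the product is the cyano group on the ring: C7 now bears C3, N6 is now the chain end, and neither atom carries a formal charge.

Electronic energies in the gas phase, barriers from the reactant at its lowest located minimum; both levels on geometries from B3LYP-D3(BJ)/def2-SVP. This step's barrier reads 42.0 kcal/mol at B3LYP-D3(BJ)/def2-SVP and 39.2 kcal/mol at B3LYP-D3(BJ)/def2-TZVP, a move by -2.8 kcal/mol. Of its class 192 steps are computed alike: for them that move has a median of -2.8 kcal/mol, and eight of ten lie between -3.4 kcal/mol and -2.5 kcal/mol: this step lies inside that span. A next step of this class computed alike: its barrier at B3LYP-D3(BJ)/def2-SVP plus the class's median, give or take 0.6 kcal/mol, is what to expect at B3LYP-D3(BJ)/def2-TZVP: it held in eight of ten or more of these steps. For this step the sum is 39.2 kcal/mol and the barrier at B3LYP-D3(BJ)/def2-TZVP 39.2 kcal/mol: 0.0 kcal/mol apart, within the allowance.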